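Here is the step on the board: `C[N+:3](C)(C)[N-:7][C:4](=[O:1])[CH2:8]c1cccnc1>>C[N:3](C)C.c1cncc([CH2:8][N:7]=[C:4]=[O:1])c1`. Start with the left side. N3 carries three methyl groups and a formal positive charge, and its neighbour N7 carries a formal negative charge. N7 is bonded to the carbonyl carbon C4, which also holds O1 and the methylene carbon C8. C8 carries the pyridine ring. On the right you see the free amine with its three methyl groups, and a chain in which C8 sits on N7 and N7 sits on C4, with O1 at the end.

The step drawn here, read from left to right, is a Curtius-type rearrangement of an N-acyl aminimide, the carbon group passing from the acyl carbon to nitrogen as the tertiary amine leaves.

What has to change? C8-N7 forms, C8-C4 breaks and N7-N3 breaks. C4-N7 rises to a double bond. So the carbon group must leave C4 for N7, and N7 must give up the amine.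

Now the open questions. Does N3 depart on its own and leave something behind that lives for a while? Or does the path run straight from reactant to products? The path runs in one stage.

So what does the saddle point look like? The optimised structure has a single imaginary frequency of 522i cm-1 and shows 2.08 Å for C8-N7 and 1.84 Å for C8-C4 and 2.20 Å for N7-N3 at the transition state. Where did the two breaking bonds begin? The reactant end has C8-C4 measuring 1.53 Å at the reactant end of the path and N7-N3 measuring 1.47 Å. And where does the new bond finish? The calculation ends with C8-N7 measuring 1.43 Å at the product end of the path.

Lengths alone give you no common scale across three different bonds, so take another measure. By bond order is meant the Wiberg bond order in the IAO basis, by charge the IAO charge, at B3LYP-D3(BJ)/def2-SVP. How far has each bond come? On that measure, N7-N3 has made 74% of its change in bond order at the transition state, while C8-C4 has made 53% of its change in bond order and C8-N7 has made 29% of its change in bond order. As for the sequence, along the path N7-N3 changes before C8-N7. And the position of the saddle point between the two ends? The three forming and breaking bonds have made 52% of their change in bond order on average at the transition state, and this is a central transition state.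

What becomes of the two formal charges on the nitrogens as they separate? For N3 you find 0.17 e on N3 at the reactant end of the path and then -0.11 e on N3 at the transition state. For N7 you find -0.47 e on N7 at the reactant end of the path and then -0.33 e on N7 at the transition state.

Only now do we ask about energy. The level is PBE0-D3(BJ)/def2-TZVP//B3LYP-D3(BJ)/def2-SVP in the gas phase, the energies are given in enthalpy and a barrier is counted from the reactant at its lowest located minimum, unless something else is named. How high is the climb? The calculation gives a barrier of 31.5 kcal/mol at PBE0-D3(BJ)/def2-TZVP//B3LYP-D3(BJ)/def2-SVP in the gas phase, in enthalpy, above the reactant at its lowest located minimum. And where does the step end? The two products lie at the end of the path with a -14.9 kcal/mol reaction energy at PBE0-D3(BJ)/def2-TZVP//B3LYP-D3(BJ)/def2-SVP in the gas phase, in enthalpy, between the separate, relaxed molecules of the two sides.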